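`[CH2:7]=[N+:8]=[N-:5].N#CC[C:3]#[CH:1]>>N#CC[C:3]1=[CH:1][N:5]=[N:8][CH2:7]1`

`O=S(=O)(c1ccccc1)[CH:7]=[N+:8]=[N-:5].N#CC[C:3]#[CH:1]>>N#CC[C:3]1=[CH:1][N:5]=[N:8][C@H:7]1S(=O)(=O)c1ccccc1`

The two reactions shown share their class: either one, taken from left to right as drawn, is a 1,3-dipolar cycloaddition of a diazo compound to an alkyne.

Common to both reactions is the alkyne on the left-hand side, with a triple bond C3-C1; C1 is its terminal carbon and bears hydrogen, and C3 bears a methylene group that ends in a cyano group. Facing it on the left-hand side stands a diazo compound, a chain of C7, N8 and N5 with a formal positive charge on N8 and a formal negative charge on N5. In the hydrogen member, C7 of this chain carries two hydrogens. In the phenylsulfonyl member, C7 carries one hydrogen and a phenylsulfonyl group, attached through its sulfur atom. The right-hand side of each reaction is one neutral molecule with a ring of five atoms: C7, C3, C1, N5 and N8. Two bonds are present there that the left-hand side does not have: the new bonds C7-C3 and N5-C1. No pair of bonded atoms is parted entirely. C3-C1 is a double bond on the right-hand side, and C7-N8 drops to a single bond. The formal charges on N8 and N5 are gone. The one group changed between the members is the phenylsulfonyl group, which takes the place of a hydrogen. It sits directly on C7, an atom whose bonds change, on the left-hand side as a substituent of the diazo carbon and on the right-hand side as a substituent of the ring carbon bonded to C3 and N8.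

Two reaction energies within 1.0 kcal/mol of each other are too close to call; otherwise the more negative one is named as the lower; one definition serves both members: right-hand side less left-hand side, taken between the separate, relaxed molecules of the two sides; the reaction energies compared are electronic ones, for the gas phase; the same structures, those optimised at B3LYP-D3(BJ)/def2-SVP, are used at both levels. For the reaction energy at B3LYP-D3(BJ)/def2-SVP the calculation returns -55.9 kcal/mol for the hydrogen member and -60.8 kcal/mol for the phenylsulfonyl member; the difference comes to 4.9 kcal/mol, and the lower value belongs to the phenylsulfonyl member. The reaction energies at B3LYP-D3(BJ)/def2-TZVP are -51.3 kcal/mol (the hydrogen member) and -52.4 kcal/mol (the phenylsulfonyl member), so that the phenylsulfonyl member lies 1.1 kcal/mol lower. The difference, the phenylsulfonyl member's reaction energy less the hydrogen member's, is itself a reaction energy: that of a formal exchange, the phenylsulfonyl member's reaction run forwards and the hydrogen member's run backwards. As the level changes, the hydrogen member's reaction energy shifts by +4.6 kcal/mol, the phenylsulfonyl member's by +8.4 kcal/mol; that takes the difference from -4.9 kcal/mol to -1.1 kcal/mol: a change of 3.8 kcal/mol. In this class, where 566 pairs of 491 reactions are counted, the median sizes are 5.3 kcal/mol for the shift of a reaction energy and 0.6 kcal/mol for the change of a difference; in eight pairs out of ten the change stays at 1.2 kcal/mol or less; of 448 pairs with a lower member at B3LYP-D3(BJ)/def2-SVP, that member is still the lower at B3LYP-D3(BJ)/def2-TZVP in 390, the other one in 3, and the call is too close in 55; this pair is one of the pairs counted for the class. Looking ahead to the next pair of this class, no correction is applied: the difference at B3LYP-D3(BJ)/def2-SVP is taken over at B3LYP-D3(BJ)/def2-TZVP, and eight times out of ten that misses by 1.2 kcal/mol or less; of the 448 ranked pairs the ranking survives in 390; for a single reaction energy the median shift is 5.3 kcal/mol: at least twice a difference's 0.6 kcal/mol; what is measured is the change of level, not the error of either level. The rule, applied to this pair, misses by 3.8 kcal/mol, outside the 1.2 kcal/mol allowed; the phenylsulfonyl member stays the lower member, at B3LYP-D3(BJ)/def2-SVP and at B3LYP-D3(BJ)/def2-TZVP.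

How often such an estimate holds was counted on some computed cases of the class; for further cases it may hold less often.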